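Notes on one fragmentation. The forecaster could see the drawn structures, the bonds that change, the level and the medium; it could see no number from the calculation.

The reaction as drawn: `[H]/N=[CH:9]\[C:7](=O)/[N:3]=[CH:5]\[CH3:4]>>O=[C:7]=[N:3][CH:5]=[CH2:4].N=[CH2:9]`. Reading the reactant along its chain: H4 sits on the methyl carbon C4, C4 is joined to C5, C5 carries a double bond to N3, N3 is bonded to the carbonyl carbon C7, and C7 holds the imine carbon C9. One molecule goes in and two come out. H4 has to pass from C4 to C9, so C4-H4 breaks and C9-H4 forms, and C7-C9 breaks as well. Around the chain, C4-C5 rises to a double bond, C5-N3 drops to a single bond, and C7-N3 rises to a double bond. The reacting atoms H4, C4, C5, N3, C7 and C9 form a ring of six atoms at the transition state.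

The forecaster reasoned that N3 would be a good acceptor of the shifting electron pair. It also thought that the carbonyl oxygen would ease the cumulated bonding developing at C7. The nitrogen on C9 was thought to make that carbon a willing acceptor of hydrogen. Against this, the forecaster mistook the methyl group, which is α to the C5-N3 double bond, for an unactivated one, and argued that a hydrogen taken from it would hold the barrier up. It also reasoned that C7-C9 would be a normal single bond that must be severed completely. The forecaster settled on its barrier by weighing those two sides. For the geometry, the forecaster expected the hydrogen transfer to be somewhat past its midpoint at the saddle, so C4-H4 should be clearly stretched but still unbroken. C7-C9 should be partly broken and still interacting. The forecaster judged that the transition state would lie near the middle of the path, given a hydrogen roughly midway and two ends of comparable energy.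

Now the calculation. For the energies, barriers are counted from the minimum at the reactant end of the path; unless something else is named they are given in electronic energy, in the gas phase, at B3LYP-D3(BJ)/def2-SVP. The calculation gives a barrier of 57.2 kcal/mol in electronic energy above the minimum at the reactant end of the path at B3LYP-D3(BJ)/def2-SVP in the gas phase. The blind forecast of 42.0 kcal/mol for the barrier in electronic energy above the minimum at the reactant end of the path at B3LYP-D3(BJ)/def2-SVP in the gas phase was 15.2 kcal/mol too low. Next comes a reaction energy in electronic energy between the minima at the two ends of the path at B3LYP-D3(BJ)/def2-SVP in the gas phase that comes to 8.5 kcal/mol. At this level the step is more uphill than the forecaster's guess of two ends of comparable energy suggested.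

On to the saddle point itself, which has a single imaginary frequency of 1439i cm-1. Here is how that motion divides among the bonds: C9-H4 makes up 49% of the stretching of the three forming and breaking bonds in the imaginary mode; C4-H4 makes up 49% of the stretching of the three forming and breaking bonds in the imaginary mode; C7-C9 makes up 1% of the stretching of the three forming and breaking bonds in the imaginary mode.

On the methyl side, the optimised structures have a C4-H4 distance of 1.10 Å at the reactant end of the path and a C4-H4 distance of 1.42 Å at the transition state. The forecast of 1.35 Å for C4-H4 was 0.07 Å too short, which counts as a hit. At the carbon-carbon bond, the path has a C7-C9 distance of 1.51 Å at the reactant end of the path and a C7-C9 distance of 2.00 Å at the transition state. The forecast of 2.05 Å for C7-C9 was 0.05 Å too long, which counts as a hit. Where H4 arrives, the saddle point has a C9-H4 distance of 1.39 Å, and the path ends with a C9-H4 distance of 1.11 Å at the product end of the path.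

Next, how far each bond has come; charges are IAO charges and bond orders are Wiberg bond orders in the IAO basis. The saddle point carries a C9-H4 bond order of 0.45 at the transition state, a C4-H4 bond order of 0.43 and a C7-C9 bond order of 0.40. Around the remaining ring bonds it carries a C4-C5 bond order of 1.37, a C5-N3 bond order of 1.42 and a C7-N3 bond order of 1.51. C9-H4 has made 48% of its change in bond order, and C4-H4 has made 55% of its change in bond order. C7-C9 has made 59% of its change in bond order. The three forming and breaking bonds have made 54% of their change in bond order on average, with a synchronicity of 0.94 at the transition state. Along the path the bonds change in one stage. On the look of the saddle point, the blind forecast that the transition state would be central holds: this is a central transition state.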